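`CS[CH:5]=[C:3]=O.CC(C)[CH:1]=[O:8]`

Start with what must be made and what must be given up. C5-C1 forms. C3-O8 forms. C5-C3 drops to a single bond, and C1-O8 drops to a single bond. All four changes stand in one line, `CS[CH:5]=[C:3]=O.CC(C)[CH:1]=[O:8]>>CS[C@@H:5]1[C:3](=O)[O:8][C@H:1]1C(C)C`, and the sceptic's duty is to take nothing from that line beyond what it draws.

So, what does it draw? In the ketene `CS[CH:5]=[C:3]=O`, C5 carries the methylthio group and one hydrogen, and C3 is the central carbon, with its own oxygen attached. In the aldehyde `CC(C)[CH:1]=[O:8]`, C1 carries the isopropyl group and one hydrogen, and O8 is the carbonyl oxygen. The product `CS[C@@H:5]1[C:3](=O)[O:8][C@H:1]1C(C)C` holds a four-membered ring. Its members are C5, C3, O8 and C1, in that sequence around the ring. C3 keeps its own oxygen as a carbonyl group, C5 keeps the methylthio group, and C1 keeps the isopropyl group.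

The drawing is silent on everything else, and several things have to be known. How high is the barrier? Where on the path does the transition state lie? Which of the two new bonds has come further there? Do C5-C1 and C3-O8 change in one sweep, or one after the other? Does anything stop between the two ends of the path?

Two definitions come in here. Charges are IAO charges and bond orders are Wiberg bond orders in the IAO basis. As for the energies, what follows is electronic energy at B3LYP-D3(BJ)/def2-SVP in the gas phase wherever nothing else is named, with each barrier counted from the complex of the two partners.

What has to be known next is where the atoms C5, C1, C3 and O8 stand at the reactant end of the path, and at what energy. At 2% of the stretch of the path in which the bonds change the electronic energy at B3LYP-D3(BJ)/def2-SVP in the gas phase is 13.4 kcal/mol above the complex of the two partners, with C5-C1 at 2.77 Å (bond order 0.03), C3-O8 at 2.18 Å (0.11).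

The next thing to look for is the saddle point itself. Where on this stretch does it sit? The transition state lies at 30% of the stretch of the path in which the bonds change, and judged by how far the bond changes have come, the transition state is early. How high is it? The climb comes out as a barrier in electronic energy above the complex of the two partners at B3LYP-D3(BJ)/def2-SVP in the gas phase that comes to 21.7 kcal/mol. A second figure belongs right beside it, a barrier in electronic energy above the complex of the two partners at ωB97M-V/def2-TZVP//B3LYP-D3(BJ)/def2-SVP in the gas phase that comes to 26.0 kcal/mol.

A height names no atoms, so the question goes to the two new bonds. Which of them has come further at the saddle point? At the transition state, C3-O8 is further along than C5-C1. One place on the path is a single sample, and the same can be asked over the whole stretch: at what point is each new bond halfway? C3-O8 is half changed at 31% of the stretch of the path in which the bonds change, and C5-C1 is half changed at 50% of that stretch.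

Is there a resting place anywhere between the two ends? In the calculation, the path runs in one stage.

That leaves the product end, where the ring is all but drawn. What do the two new bonds look like there, and where does the energy stand? At 97% of the stretch of the path in which the bonds change the electronic energy at B3LYP-D3(BJ)/def2-SVP in the gas phase is 6.7 kcal/mol below the complex of the two partners, with C5-C1 at 1.65 Å (bond order 0.90), C3-O8 at 1.37 Å (1.01).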